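In `[BH3-:4][NH3+:7].CC/[CH:9]=[N:2]/C>>[BH2:4][NH2:7].CC[CH2:9][NH:2]C`, the bonds to make are H7-N2 and H4-C9, and the bonds to break are H7-N7 and B4-H4. The step drawn here, read from left to right, is a transfer of two hydrogens from an amine borane to an imine. The amine borane `[BH3-:4][NH3+:7]` has boron B4 joined to nitrogen N7, with three hydrogens on each atom, a formal minus charge on B4 and a formal plus charge on N7. H4 is one of the hydrogens on B4, and H7 is one of the hydrogens on N7. The imine `CC/[CH:9]=[N:2]/C` has a double bond between C9 and N2; C9 carries an ethyl group and one hydrogen, and N2 carries a methyl group. H4 passes from B4 to C9, and H7 passes from N7 to N2. C9-N2 drops to a single bond. One product is `[BH2:4][NH2:7]`, with two hydrogens on each of B4 and N7 and no formal charges. The other is the amine `CC[CH2:9][NH:2]C`, where C9 carries two hydrogens and N2 carries the former H7 alongside its methyl group. Nothing was optimised in a solvent model: the gas-phase geometries are kept, and the energy in such a model is computed on them as they are; barriers are told in electronic energy, at B3LYP-D3(BJ)/def2-SVP; the zero of every barrier is the separated molecules. The barrier of this step is 5.6 kcal/mol in the gas phase, 15.1 kcal/mol in a conductor-like polarizable continuum model of acetonitrile: the change of medium shifts the barrier by +9.5 kcal/mol. Taking the 117 counted steps of the class together, the median of the shifts is +9.4 kcal/mol, and +6.9 kcal/mol to +11.1 kcal/mol is the span of eight in ten; this step belongs to those counted and lies within that span. As for a further step of this class, the barrier in the conductor-like model of acetonitrile is estimated as the one in the gas phase plus 9.4 kcal/mol, plus or minus 2.5 kcal/mol, the span's greatest distance from the median; no error of a continuum model is in that margin, only the spread of the shift. Worked through for this step, 5.6 kcal/mol plus 9.4 kcal/mol equals 15.0 kcal/mol; computed in the conductor-like model of acetonitrile, the barrier is 15.1 kcal/mol, a distance of 0.1 kcal/mol, inside the margin; with nothing added the gap would be 9.5 kcal/mol. This step's gas-phase barrier is better taken from ωB97M-V/def2-TZVP, which on the same geometries gives 12.7 kcal/mol.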